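Notes to self on the vinyl transfer with loss of ketene. What the forecaster could see: the drawn structures, the list of bonds that change, the level and the medium. What stayed hidden from it: every number of the calculation.

The structures. The reactant is `C=[CH:7][O:5][C:1](=C)[NH:3]C`. C1 carries O5, N3 and a terminal methylene group. O5 carries the vinyl group through C7, and N3 carries a methyl group and a hydrogen. The products are `C=[CH:7][NH:3]C` and `C=[C:1]=[O:5]`. Reading across the arrow, N3-C7 forms, C7-O5 breaks and N3-C1 breaks. The vinyl group moves from oxygen to nitrogen, and C1 leaves with O5 and the methylene group. The reacting atoms N3, C1, O5 and C7 form a ring of four atoms at the transition state.

Now the forecast. The forecaster reasoned that a four-centre shift of this kind would have poorly matched orbital phases across the small ring. It reasoned that bonding would therefore be given up before new bonding came in, and that the barrier should be set accordingly. The forecaster thought the lone pair and the methyl group on N3 would help the attack on C7 somewhat. The forecaster judged ketene to be a costly product, so it expected the transition state to sit toward the product side. The forecaster pictured both breaking bonds as already stretched there, and it expected the new bond to nitrogen to be only partly made. The forecaster guessed that the forming contact would be the longer of the two distances at nitrogen.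

On to the optimised saddle point, geometry before energy. The new bond is the place to start: the structure has N3-C7 at 1.74 Å at the transition state, against N3-C7 at 1.39 Å at the product end of the path. On that distance, the blind forecast of 2.05 Å for N3-C7 at the transition state came out 0.31 Å too long. The bond from the vinyl carbon to oxygen appears as C7-O5 at 1.75 Å, having started as C7-O5 at 1.37 Å at the reactant end of the path. Then the bond that ties nitrogen to the ketene carbon: the calculation finds N3-C1 at 1.47 Å at the transition state, and the reactant minimum has N3-C1 at 1.39 Å at the reactant end of the path. The blind forecast of 1.95 Å for N3-C1 at the transition state came out 0.48 Å too long.

How far has each bond come? A convention is needed for that: the charges are IAO charges and the bond orders are of Wiberg's kind, in the IAO basis, at B3LYP-D3(BJ)/def2-SVP. By this count, N3-C7 has made 53% of its change in bond order at the transition state, and C7-O5 has made 50% of its change in bond order. For the third bond, N3-C1 has made 18% of its change in bond order. Side by side, the bond order of C7-O5 at the transition state, 0.52, is smaller than that of N3-C1, 0.91. The carbon-oxygen bond of the future ketene shows up as C1-O5 with a bond order of 1.22 at the transition state. As for the sequence, along the path N3-C7 and C7-O5 change together, and along the path N3-C1 lags behind N3-C7. The forecaster's guess that bonding would be given up before new bonding came in does not hold. The path has a single stage. The overall tally: on average the three forming and breaking bonds stand at 40% of their change in bond order at the transition state. Where the saddle point sits on the path: the blind forecast that the transition state would be late does not hold: the saddle point is central.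

Charges, for my own orientation. Nitrogen goes from -0.36 e on N3 at the reactant end of the path to -0.17 e on N3 at the transition state. Oxygen goes from -0.30 e on O5 at the reactant end of the path to -0.44 e on O5 at the transition state.

Energies come at the end, and they need their convention: unless something else is named, an energy here is an electronic energy at ωB97M-V/def2-TZVP on geometries from B3LYP-D3(BJ)/def2-SVP in the gas phase, and a barrier is counted from the minimum at the reactant end of the path. Between the two ends the computed path has a reaction energy of 2.8 kcal/mol in electronic energy between the minima at the two ends of the path at ωB97M-V/def2-TZVP//B3LYP-D3(BJ)/def2-SVP in the gas phase. Two other functionals on the same geometries, for a check of the spread: one gives a barrier of 52.8 kcal/mol in electronic energy above the minimum at the reactant end of the path at B3LYP-D3(BJ)/def2-SVP in the gas phase. The other gives a barrier of 53.6 kcal/mol in electronic energy above the minimum at the reactant end of the path at M06-2X/def2-TZVP//B3LYP-D3(BJ)/def2-SVP in the gas phase. The number to remember for this step is a barrier of 51.4 kcal/mol in electronic energy above the minimum at the reactant end of the path at ωB97M-V/def2-TZVP//B3LYP-D3(BJ)/def2-SVP in the gas phase. For the height of the climb, the blind forecast of 45.0 kcal/mol for the barrier in electronic energy above the minimum at the reactant end of the path at ωB97M-V/def2-TZVP//B3LYP-D3(BJ)/def2-SVP in the gas phase came out 6.4 kcal/mol too low.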